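`C[CH:8]1[NH:7][C:6](=O)[CH2:1]1`

Start with what hangs on the ring: C8 carries a methyl group and one hydrogen, N7 carries one hydrogen, C6 carries the carbonyl oxygen, and C1 is a methylene with two hydrogens. These four atoms make up the whole ring of the lactam, and this step is drawn as `C[CH:8]1[NH:7][C:6](=O)[CH2:1]1>>[H]/[N:7]=[CH:8]/C.O=[C:6]=[CH2:1]`. The steps of its class are taken from two public data sets and computed anew: those in which the same pattern of bonds between the same elements forms, breaks and changes in order.

The reactant `C[CH:8]1[CH2:1][C:6](=O)[NH:7]1` is a cyclic amide. N7 is bonded to the carbonyl carbon C6 and to C8, and C1 links C6 back to C8. There is one molecule on the left and there are two on the right, with no second reagent anywhere in the drawing. All three species are neutral as drawn, with no formal charge on any atom.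

The ring is cut across at two places. C8-C1 breaks, and this is the bond between the methyl-bearing carbon and the methylene. N7-C6 breaks too, and this is the amide bond. These two bonds share no atom. At the saddle point the reacting atoms form a ring of four atoms.

Two fragments leave. One is the imine `[H]/[N:7]=[CH:8]/C`, in which C8-N7 rises to a double bond; C8 keeps its methyl group and its hydrogen, and N7 keeps its hydrogen. The other is ketene `[CH2:1]=[C:6]=O`, in which C1-C6 rises to a double bond; C6 now stands between two double bonds, one to oxygen and one to C1. No hydrogen changes place anywhere in the step.

Electronic energies in the gas phase, barriers from the minimum at the reactant end of the path; both levels on geometries from B3LYP-D3(BJ)/def2-SVP. +0.9 kcal/mol: by so much this step's barrier moves from M06-2X/def2-TZVP, 68.2 kcal/mol, to ωB97M-V/def2-TZVP, 69.1 kcal/mol. Its class, 85 steps computed alike, has a median of +0.6 kcal/mol for that change, with eight of ten from -0.3 kcal/mol to +1.7 kcal/mol: this step lies inside that span. For a next step of this class computed alike: add the class's median to the barrier at M06-2X/def2-TZVP and allow for 1.1 kcal/mol: in eight of ten or more of these steps the sum lay that near the barrier at ωB97M-V/def2-TZVP. This step's own sum, 68.8 kcal/mol, misses its barrier at ωB97M-V/def2-TZVP by 0.3 kcal/mol: within the allowance; without the median added the miss is 0.9 kcal/mol; this step is itself among the 85 steps counted.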